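`C/[N:4]=[N+:6](\C)[N-:1]c1cc(F)cc(F)c1.[CH:3]#[CH:5]>>C[N:4]1[N:6](C)[N:1](c2cc(F)cc(F)c2)[CH:5]=[CH:3]1`

`C/[N:4]=[N+:6](\C)[N-:1]C(=O)C(F)(F)F.[CH:3]#[CH:5]>>C[N:4]1[N:6](C)[N:1](C(=O)C(F)(F)F)[CH:5]=[CH:3]1`

Taken from left to right as drawn, the one reaction is a 1,3-dipolar cycloaddition of an azimine to an alkyne and so is the other.

The two structures differ in a single place: the group on N1, a 3,5-difluorophenyl ring in the 3,5-difluorophenyl member and a trifluoroacetyl group in the trifluoroacetyl member. On the left-hand side of each reaction stand two separate molecules. One is an open chain of three nitrogen atoms, N4, N6 and N1, with a methyl group on N4 and another on N6; N4 and N6 are joined by a double bond, N6 carries a formal positive charge and N1 a formal negative charge. The other is the alkyne, whose carbon atoms C3 and C5 share a triple bond and each bear one hydrogen. On the right-hand side stands one molecule, a five-membered ring of N4, N6, N1, C5 and C3, uncharged as drawn. In both members the right-hand side has two bonds that the left-hand side lacks: N4-C3 and N1-C5. N4-N6 drops to a single bond, and C3-C5 is a double bond on the right-hand side where the left-hand side has a triple bond. No bond between two atoms is gone in either drawing. The changed group sits directly on N1, one of the atoms whose bonds change, on each side of both reactions. In the 3,5-difluorophenyl member a ring carbon is the atom bound to N1, and the two fluorine atoms stand further off on that ring; in the trifluoroacetyl member the carbonyl carbon is bound to N1, and the oxygen and the trifluoromethyl group stand on that carbon.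

One definition serves both members: right-hand side less left-hand side, taken between the separate, relaxed molecules of the two sides; the four numbers rest on the structures optimised at B3LYP-D3(BJ)/def2-SVP; reaction energies are ranked with their signs, the more negative being the lower, and not ranked at 1.0 kcal/mol or less apart; the reaction energies compared are electronic ones, for the gas phase. For the reaction energy at M06-2X/def2-TZVP the calculation returns -55.8 kcal/mol for the 3,5-difluorophenyl member and -59.5 kcal/mol for the trifluoroacetyl member, so that the trifluoroacetyl member lies 3.7 kcal/mol lower. The reaction energies at ωB97M-V/def2-TZVP are -58.1 kcal/mol (the 3,5-difluorophenyl member) and -61.0 kcal/mol (the trifluoroacetyl member): the trifluoroacetyl member is lower in reaction energy by 2.9 kcal/mol. The trifluoroacetyl member's reaction energy less the 3,5-difluorophenyl member's equals the energy of an exchange on paper, in which the trifluoroacetyl member's reaction runs forwards and the 3,5-difluorophenyl member's backwards. Between M06-2X/def2-TZVP and ωB97M-V/def2-TZVP the shifts in reaction energy are -2.3 kcal/mol for the 3,5-difluorophenyl member, -1.5 kcal/mol for the trifluoroacetyl member; the difference was -3.7 kcal/mol and becomes -2.9 kcal/mol: a change of 0.8 kcal/mol. From 377 reactions of this class 570 pairs were formed and counted: the median shift of a reaction energy is 2.8 kcal/mol in size, the median change of a difference 0.3 kcal/mol; eight in ten differences change by 0.7 kcal/mol or less; a lower member is named at M06-2X/def2-TZVP in 473 pairs; at ωB97M-V/def2-TZVP that member stays lower in 444, gives way in none, and the call is too close in 29; this pair is part of that count. On a further pair from this class, take the difference as it stands at M06-2X/def2-TZVP and use that value at ωB97M-V/def2-TZVP: eight pairs out of ten stay within 0.7 kcal/mol; the lower member stays the lower in 444 of 473 pairs that can be ranked; for a single reaction energy the median shift is 2.8 kcal/mol, two times the difference's 0.3 kcal/mol or more; what is measured is the change of level, not the error of either level. Held against that rule, this pair's difference changes by 0.8 kcal/mol, outside the rule's 0.7 kcal/mol; the trifluoroacetyl member stays the lower member, at M06-2X/def2-TZVP and at ωB97M-V/def2-TZVP.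

How often such an estimate holds was counted on some computed cases of the class; for further cases it may hold less often.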